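`[Pd+:2]([c:4]1cccc(-c2ccc(c(c2)C)F)c1/C=C/[C@H]1OC(=O)C[C@@H](C1)O)(<-[OH:6][B-:3]1([c:1]2ccc(F)cc2)OCCO1)<-[P:5](c1ccccc1)(C)C`

Two aryl groups meet in this step: the fluorophenyl ring enters through C1 on boron B3, and the ring bound through C4 sits on palladium Pd2, carrying an alkene arm to a lactone and a further fluorinated, methylated aryl ring. You asked what moves where, and the step reads: `[Pd+:2]([c:4]1cccc(-c2ccc(c(c2)C)F)c1/C=C/[C@H]1OC(=O)C[C@@H](C1)O)(<-[OH:6][B-:3]1([c:1]2ccc(F)cc2)OCCO1)<-[P:5](c1ccccc1)(C)C>>[Pd:2](<-[OH:6][B:3]1OCCO1)(<-[P:5](C)(C)c1ccccc1)([c:1]1ccc(cc1)F)[c:4]1cccc(-c2ccc(c(C)c2)F)c1/C=C/[C@@H]1C[C@H](CC(=O)O1)O`. What happens here is an aryl transfer from boron to palladium (a transmetalation). Pd2-C1 forms and C1-B3 breaks. Palladium also holds P5 and O6, and P5 belongs to dimethylphenylphosphine. The hydroxyl oxygen O6 gives both its electrons to palladium while staying bonded to B3, and B3 also carries C1 and the two oxygens of its ring. C1 already touches Pd2 at the start, though the drawing shows no bond between the two. The origin of the coordinates and energies is OrbMol v2, which is a neural network potential.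

A forecaster studied the drawing alone and pictured C1 sliding from boron to palladium within a ring of palladium, oxygen, boron and carbon, with much of the geometric organisation already paid for by the lean of C1 toward the metal. The forecaster judged the driving force strong, as the crowded boronate relaxed to a neutral trigonal boron supported by its ring oxygens, the cationic metal gained a true carbon ligand, and the charge separation, which counted in the gas phase, disappeared. Against that stood the site opposite the strongly donating phosphine, which C1 had to take, the new aryl's place beside C4, and the weakening of the donor O6 once boron turned neutral, and the forecaster settled on a clearly downhill step without anything extreme. The barrier seemed modest to the forecaster, as the boron-carbon bond of a boronate was already polarised and electron-rich, while the fluorine trimmed the nucleophilicity of C1 a little and the strained ring added some cost. Given that downhill drive, the forecaster placed the saddle point fairly early, with C1-B3 stretched only moderately and Pd2-C1 already short.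

Barriers count from the starting minimum, in gas-phase electronic energy, where nothing else is named. The calculation yields a barrier of 10.1 kcal/mol in electronic energy. A single starting conformer underlies the barrier. The guess for the barrier in electronic energy, 12.0 kcal/mol, was 1.9 kcal/mol too high. It also gives 10.4 kcal/mol as the free energy of activation at 298 K (Grimme's treatment of low modes) and a barrier of 17.4 kcal/mol in electronic energy for the way back. The end lies 7.3 kcal/mol below the start in electronic energy, and the free energy of the step at 298 K comes to -6.9 kcal/mol. The guess of -14.0 kcal/mol for end minus start in electronic energy proved 6.7 kcal/mol too low. The potential stands in for ωB97M-V/def2-TZVPD.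

Turn now to the bonds around the two centres. Pd2-C1 is 2.53 Å at the outset, 2.19 Å at the top and 2.06 Å at the finish. On the forming bond at the saddle point the forecaster named 2.25 Å, which is 0.06 Å too long. C1-B3 is 1.64 Å at the outset and 1.96 Å at the top. On the breaking bond at the transition state the forecaster named 1.85 Å, which is 0.11 Å too short. B3-O6 is 1.54 Å at the outset, 1.45 Å at the top and 1.37 Å at the finish, while Pd2-O6 passes from 2.13 Å at the outset to 2.13 Å at the top. Pd2-C4 is 2.00 Å at the outset, 2.00 Å at the top and 1.99 Å at the finish. Around Pd2, C1 faces P5 and O6 faces C4 at the top, and the angle P5-Pd2-C1 goes from 172° at the top to 178° at the finish. At the outset the angle C1-Pd2-O6 is 65°, at the top 78°, at the finish 91°. Only this one step of the cycle was computed.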